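`COC(=O)[C:1]1=[C:5](c2ccccc2F)[N:2](C)[C:8](=[O:7])[C:10]1=[O:4]>>COC(=O)[C:1](/[C:5](c1ccccc1F)=[N:2]/C)=[C:10]=[O:4].[C-:8]#[O+:7]`

`COC(=O)[C:1]1=[C:5](C2OCCO2)[N:2](C)[C:8](=[O:7])[C:10]1=O>>COC(=O)[C:1](/[C:5](C1OCCO1)=[N:2]/C)=[C:10]=O.[C-:8]#[O+:7]`

Read from left to right, both reactions drawn here are of one class: each is a loss of carbon monoxide from a pyrrole-2,3-dione to an imidoylketene.

The single change between the two structures is the group on C5: a 2-fluorophenyl group in the 2-fluorophenyl member, a 1,3-dioxolan-2-yl group in the 1,3-dioxolan-2-yl member. The phenyl ring of the former carries fluorine on the carbon next to its point of attachment; the five-membered ring of the latter holds two oxygen atoms and is attached through the carbon that lies between them.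

All else is common to both members. Each reactant is built on a five-membered ring of four carbons and one nitrogen. The ring runs through C1, C5, N2, C8 and C10. C1 carries the methyl ester group and is double-bonded to C5; N2 carries a methyl group; C8 and C10 are neighbouring carbonyl carbons, with O7 on C8 and a further oxygen on C10.

In both reactions two bonds break, N2-C8 and C8-C10, and the ring opens. C8 departs with O7 as carbon monoxide. In the same step, N2-C5 rises to a double bond, C1-C5 drops to a single bond, C10-C1 rises to a double bond, and C8-O7 rises to a triple bond. The other product is the imidoylketene: C10, with its oxygen, is the ketene carbon, C1 still bears the ester group, and C5 is the imine carbon, with N2 keeping its methyl group.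

The changed group stands on C5, an atom in neither breaking bond, and C5 is next to N2, one end of N2-C8.

Each structure is the one optimised at B3LYP-D3(BJ)/def2-SVP, whatever the level of its energy; a gap is called only where it is larger than 1.0 kcal/mol; the numbers compared are electronic energies in the gas phase; the two barriers have one kind of zero: the reactant at its lowest located minimum.

At B3LYP/def2-SVP the calculation gives 46.3 kcal/mol for the 2-fluorophenyl member and 49.4 kcal/mol for the 1,3-dioxolan-2-yl member; the 2-fluorophenyl member's is the lower by 3.1 kcal/mol.

The 2-fluorophenyl member comes to a barrier of 45.4 kcal/mol at B3LYP-D3(BJ)/def2-SVP, the 1,3-dioxolan-2-yl member to one of 48.0 kcal/mol: the two lie 2.6 kcal/mol apart, and the 2-fluorophenyl member has the lower barrier.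

Going from B3LYP/def2-SVP to B3LYP-D3(BJ)/def2-SVP, the barrier of the 2-fluorophenyl member moves by -0.9 kcal/mol, that of the 1,3-dioxolan-2-yl member by -1.4 kcal/mol; with its sign, as the 1,3-dioxolan-2-yl member's barrier less the 2-fluorophenyl member's, the gap reads +3.1 kcal/mol and then +2.6 kcal/mol: a move of 0.5 kcal/mol.

With 202 pairs of 139 reactions of this class counted, the median size of a barrier's move is 0.6 kcal/mol, that of a gap's move 0.2 kcal/mol; 0.3 kcal/mol or less holds for eight of ten gaps; among the 143 pairs with a called gap at B3LYP/def2-SVP the order is the same at B3LYP-D3(BJ)/def2-SVP for 136, the other way round for none and too close to call for 7; this pair is one of those counted.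

Turning to a further pair of the class, carry the gap over from B3LYP/def2-SVP to B3LYP-D3(BJ)/def2-SVP unchanged and allow 0.3 kcal/mol, which covers eight cases of ten; a barrier by itself moves by 0.6 kcal/mol in the median, at least twice as far as a gap (0.2 kcal/mol); these numbers leave aside how near either level comes to the truth.

Here the gap moves by 0.5 kcal/mol and so lies beyond the 0.3 kcal/mol that eight of ten keep; and the order stands: the lower barrier is the 2-fluorophenyl member's at B3LYP/def2-SVP and at B3LYP-D3(BJ)/def2-SVP.

How often such an estimate holds was counted on some computed cases of the class; for further cases it may hold less often.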